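`COC(=O)[CH-:2][S@+:5](C)[CH2:7][C:1](Cl)=[CH2:6]`

Two bonds are at stake: C6-C2 has to form and C7-S5 has to break, and the reaction as drawn is `COC(=O)[CH-:2][S@+:5](C)[CH2:7][C:1](Cl)=[CH2:6]>>COC(=O)[C@@H:2]([CH2:6][C:1](Cl)=[CH2:7])[S:5]C`. As drawn, from left to right, this step is a [2,3]-sigmatropic rearrangement of an allylic sulfonium or ammonium ylide. Take nothing from that name; read the atoms instead. On the left, C2 carries the ester group and a formal negative charge, and it is bonded to S5. S5 carries a formal positive charge, a methyl group and C7. C7 is bonded to C1, C1 carries the chlorine, and C1 is double-bonded to the methylene end C6. The chain runs C2, S5, C7, C1, C6, and the new bond joins its two ends. On the right, C2 bears a hydrogen, the ester group, S5 and C6. S5 is neutral and keeps its methyl group. C1 still carries the chlorine, C6 sits between C2 and C1, and C7 is now the methylene end. So C1-C7 rises to a double bond and C6-C1 drops to a single bond. A drawing gives neither a height nor a sequence, so each of these has to be asked of the calculation.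

For the numbers that come, unless something else is named, an energy here is an electronic energy at B3LYP-D3(BJ)/def2-SVP in the gas phase, and a barrier is counted from the minimum at the reactant end of the path. By bond order is meant the Wiberg bond order in the IAO basis, by charge the IAO charge.

Where do C6-C2 and C7-S5 stand near the start of the stretch in which the bonds change? In the calculation, 1% into the stretch of the path in which the bonds change, the electronic energy at B3LYP-D3(BJ)/def2-SVP in the gas phase stands at 2.4 kcal/mol above the minimum at the reactant end of the path; C6-C2 is 3.26 Å long (bond order 0.02), C7-S5 is 1.96 Å long (0.73). Where does the transition state lie? By the calculation, the transition state lies at 46% of the stretch of the path in which the bonds change. How high is the barrier? The calculation gives a barrier of 7.8 kcal/mol in electronic energy above the minimum at the reactant end of the path at B3LYP-D3(BJ)/def2-SVP in the gas phase. Beside it stands a barrier of 16.5 kcal/mol in electronic energy above the minimum at the reactant end of the path at ωB97M-V/def2-TZVP//B3LYP-D3(BJ)/def2-SVP in the gas phase. How much of the change in bond order has really been made at that saddle point? The two forming and breaking bonds have made 37% of their change in bond order at the transition state, on average: by that measure (under 40% early, over 60% late) it is early; where it lies on the way, in per cent of the stretch, is another measure.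

The path has a single stage. Does C7-S5 wait for C6-C2, or do the two bonds move as one? Along the path C7-S5 changes before C6-C2. And where does each bond reach the halfway mark of its change? C7-S5 is half changed at 43% of the stretch of the path in which the bonds change, and C6-C2 is half changed at 67% of that stretch.

What has become of C6-C2 and C7-S5 at the middle of the stretch? Along the computed path, 50% into the stretch of the path in which the bonds change, the electronic energy at B3LYP-D3(BJ)/def2-SVP in the gas phase stands at 7.7 kcal/mol above the minimum at the reactant end of the path; C6-C2 is 2.54 Å long (bond order 0.25), C7-S5 is 2.43 Å long (0.34). At 50% of that stretch the path is not yet at its end: the energy there lies 45.4 kcal/mol above the minimum at the product end of the path. Over the step, the calculation has a reaction energy in electronic energy between the minima at the two ends of the path at B3LYP-D3(BJ)/def2-SVP in the gas phase that comes to -37.7 kcal/mol.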